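`C[C:1]1=[CH:8][C@@H:9]2[C:4](=O)[O:11][C@H:6]1[CH:5]=[C:7]2c1ccc([N+](=O)[O-])cc1>>C[c:1]1[cH:8][cH:9][c:7](-c2ccc([N+](=O)[O-])cc2)[cH:5][cH:6]1.O=[C:4]=[O:11]`

`C[C:1]1=[CH:8][C@H:9]2[C:4](=O)[O:11][C@@H:6]1[CH:5]=[C:7]2C(F)(F)F>>C[c:1]1[cH:8][cH:9][c:7](C(F)(F)F)[cH:5][cH:6]1.O=[C:4]=[O:11]`

Taken from left to right as drawn, the one reaction is a retro-Diels-Alder loss of carbon dioxide from the bicyclic adduct of a 2-pyrone and an alkyne and so is the other.

Same core in the 4-nitrophenyl member and the trifluoromethyl member: on the left-hand side, one bicyclic lactone, a six-membered carbon ring spanned by a two-atom lactone bridge; on the right-hand side, two molecules, a benzene ring and carbon dioxide. Labels, for my later self: the ring runs C1, C8, C9, C7, C5, C6 and back to C1. C8-C1 and C7-C5 are the drawn double bonds, C1 carries the methyl group, and C9 and C6 are the bridgeheads. The bridge is C4, the carbonyl carbon, bonded to C9, and O11, bonded to C6. On the right, those six ring carbons make up the benzene ring, and C4 and O11 with the carbonyl oxygen make up carbon dioxide. Bond changes, the same for both members: C9-C4 breaks and C6-O11 breaks, and no bond forms between atoms that were unbonded. O11-C4 rises to a double bond. C9-C8, C9-C7, C1-C6 and C6-C5 gain double-bond character. C8-C1 and C7-C5, drawn double on the left, become bonds of the benzene ring on the right. The one changed group is the substituent on C7: the 4-nitrophenyl group in the 4-nitrophenyl member, the trifluoromethyl group in the trifluoromethyl member. On the left it sits on C7, an atom of C9-C7 and C7-C5, and next to the bridgehead C9, which loses C4. On the right it stands on C7, across the ring from the methyl group on C1.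

The structures of reactants and products were optimised once, in the gas phase, and both media use them; reaction energies are ranked with their signs, the more negative being the lower, and not ranked at 1.0 kcal/mol or less apart; neither the kind of energy nor the level changes: each number is an electronic reaction energy at B3LYP-D3(BJ)/def2-SVP; right-hand side less left-hand side, taken between the separate, relaxed molecules of the two sides: that is either member's reaction energy.

Taken in the gas phase, the reaction energy is -45.6 kcal/mol in the 4-nitrophenyl member's case and -47.0 kcal/mol in the trifluoromethyl member's: a difference of 1.4 kcal/mol, and the trifluoromethyl member lies lower.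

The 4-nitrophenyl member has a reaction energy of -43.8 kcal/mol in a conductor-like polarizable continuum model of toluene, the trifluoromethyl member one of -45.3 kcal/mol: the trifluoromethyl member is lower in reaction energy by 1.5 kcal/mol.

Run the trifluoromethyl member's reaction forwards and the 4-nitrophenyl member's backwards, on paper: the energy of that exchange is the trifluoromethyl member's reaction energy less the 4-nitrophenyl member's.

Putting the conductor-like model of toluene in place of the gas phase shifts the 4-nitrophenyl member's reaction energy by +1.8 kcal/mol and the trifluoromethyl member's by +1.7 kcal/mol: the difference goes from -1.4 kcal/mol to -1.5 kcal/mol, a change of 0.1 kcal/mol.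

For this class the count runs over 326 pairs, which draw on 245 reactions: the median sizes are 1.6 kcal/mol for the shift of a reaction energy and 0.1 kcal/mol for the change of a difference; in eight pairs out of ten the change stays at 0.3 kcal/mol or less; of 247 pairs with a lower member in the gas phase, that member is still the lower in the conductor-like model of toluene in 239, the other one in none, and the call is too close in 8; that count includes this pair.

On a further pair from this class, take the difference as it stands in the gas phase and use that value in the conductor-like model of toluene: eight pairs out of ten stay within 0.3 kcal/mol; the lower member stays the lower in 239 of 247 pairs that can be ranked; single reaction energies are shifted at least twice as much, 1.6 kcal/mol against 0.1 kcal/mol in the median; what is measured is the change of medium, not the error of the continuum model.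

Held against that rule, this pair's difference changes by 0.1 kcal/mol, within the rule's 0.3 kcal/mol; and the trifluoromethyl member keeps the lower reaction energy from the gas phase to the conductor-like model of toluene.

How often such an estimate holds was counted on some computed cases of the class; for further cases it may hold less often.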